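Two bonds have to be made in `O=[C:4]=[CH:9]Cl.CO[CH:3]=[C:5]=O>>CO[C@@H:3]1[C:4](=O)[C@@H:9](Cl)[C:5]1=O`: C9-C5 and C4-C3. Two other bonds change as well: C9-C4 and C3-C5 each drop to a single bond. What are you looking at on the left? Two ketenes, each a chain of carbon, carbon and oxygen joined by two double bonds. In the chlorine partner, C4 is the middle carbon, carrying the oxygen, and C9 is the end carbon, carrying the chlorine and one hydrogen. In the methoxy partner, C5 is the middle carbon, carrying the oxygen, and C3 is the end carbon, carrying the methoxy group and one hydrogen.

So which atom joins which? Each end carbon bonds to the middle carbon of the other partner: C9 to C5, and C3 to C4. Now walk round the product: C3, C4, C9, C5, and back to C3. You have a four-membered ring of carbon atoms. Count the double bonds: the two partners bring four between them, two carbon-carbon and two carbon-oxygen, and the product keeps only the two carbon-oxygen ones. Where do the oxygens end up? C4 and C5 each keep theirs as a carbonyl group; these two carbons share no bond in the product, and each is bonded to both C3 and C9. And the substituents? The methoxy group stays on C3, the chlorine stays on C9, and each of these carbons keeps its hydrogen. The product as drawn has a defined configuration at both C3 and C9. Nothing leaves: the product holds every atom of both partners.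

What does it cost to reach the saddle point on the way to this ring?

Each number in a solvent rests on single points at the gas-phase geometries, in electronic energy at B3LYP-D3(BJ)/def2-SVP, and is set against the gas phase; the barrier is counted from the complex of the two partners; up to 0.5 kcal/mol counts as about the same. For this step the calculation gives a barrier of 12.7 kcal/mol in the gas phase. Acetonitrile lowers the barrier by 5.5 kcal/mol in the conductor-like model and lowers it by 5.3 kcal/mol in SMD. Toluene lowers the barrier by 2.9 kcal/mol in the conductor-like model and lowers it by 2.6 kcal/mol in SMD. In the conductor-like model the barrier comes out 2.6 kcal/mol lower in acetonitrile than in toluene. The charges are IAO charges. The labelled atoms are the four ring carbons C3, C4, C5 and C9 as drawn: C9-C5 and C4-C3 are the new bonds between them, and C9-C4 and C3-C5 each drop to a single bond. Signs aside, the labelled atoms bear 0.22 e less charge at the transition state than at the reactant end of the path. In every 100 steps computed alike whose labelled atoms bear over 0.10 e less charge, signs aside, at the transition state, acetonitrile in the conductor-like model lowers the barrier in 31, raises it in 33 and leaves it about the same in 36: this step belongs to the 31 with the lower barrier; in SMD acetonitrile lowers this step's barrier.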